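How far along its path does the saddle point of the step `O=[c:8]1[o:1][c:3](-c2ccc(Oc3ccccc3)s2)[n:4][s:6]1>>O=[C:8]=[O:1].c1ccc(Oc2ccc([C:3]#[N+:4][S-:6])s2)cc1` lie, and where does that stand among the steps of its class?

Two bonds have to break, C3-O1 and S6-C8, and no new bond forms between atoms not already joined. C8-O1 rises to a double bond, and C3-N4 rises to a triple bond as drawn. The step drawn here, read from left to right, is a loss of carbon dioxide from a 1,3,4-oxathiazol-2-one to a nitrile sulfide.

The reactant carries a five-membered ring made up of C8, O1, C3, N4 and S6, and each of these atoms has two ring neighbours. C8 is the carbonyl carbon: it bears an exocyclic oxygen, which carries no label, and its ring neighbours are O1 and S6. C3 has O1 and N4 as ring neighbours, and its third neighbour, outside the ring, is a carbon of a thiophene. N4 and S6 bear no group at all: N4 is joined to C3 and S6, and S6 to N4 and C8. No hydrogen stands on any of the five. The thiophene is attached to C3 through the carbon next to its own sulfur, and the other carbon next to that sulfur carries a phenoxy group, so the thiophene is substituted on both carbons beside its sulfur. That sulfur and the phenoxy oxygen are separate from S6 and O1, and neither has a label.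

When C3-O1 and S6-C8 are gone, the ring has opened in two places and two molecules stand apart. One is carbon dioxide: C8 with O1 and the former exocyclic oxygen, both doubly bonded to it. The other is the nitrile sulfide, which keeps the thiophene with its phenoxy group on C3. C3 now has two neighbours, the thiophene carbon and N4, and it is triply bonded to N4, while S6 is a terminal atom on N4. As drawn, N4 bears a formal positive charge and S6 a formal negative charge.

A bond's progress is the share made of its change in Wiberg bond order from end to end of the path; the energies, electronic, in the gas phase, at B3LYP-D3(BJ)/def2-SVP, count from the minimum at the reactant end of the path. 33.4 kcal/mol up to the saddle point, +8.0 kcal/mol from end to end of the path. The saddle point in numbers: C3-O1 2.05 Å (bond order 0.27) and S6-C8 2.14 Å (bond order 0.57). There the two breaking bonds have come 60% of their way on the mean; in its class, 44 steps computed alike, the median is 62% and eight of ten lie between 61% and 63%: this step lies at the lower edge of that span, within a point of its end. These steps split at their median reaction energy, +8.6 kcal/mol: the less uphill half has its saddle points at a median of 62%, the other half at 62%: within a point of each other: in this class the two halves do not part; this step is of the less uphill half. Beside two other classes computed alike, from the most downhill on, each with its median reaction energy and the median of how far the bonds have come at its saddle points: a 1,3-dipolar cycloaddition of a nitrile ylide to an alkene, 166 steps: -61.9 kcal/mol, 23%; a 1,3-dipolar cycloaddition of a diazo compound to an alkene, 657 steps: -23.3 kcal/mol, 34%; this step's class, 44 steps: +8.6 kcal/mol, 62%. In 100 of every 100 steps of this step's class the bond that stands in C3-O1's place is further along at the saddle point than the one in S6-C8's, in 0 the other way round; in 0 the two are level or no call can be made; in this step C3-O1 is the further along. On a next step of this step's class allow for one point to either side of the class's median: eight of ten or more of its steps lie within that. On the same geometries the more reliable ωB97M-V/def2-TZVP gives this step a barrier of 40.3 kcal/mol and a reaction energy of +17.9 kcal/mol. At ωB97M-V/def2-TZVP the median reaction energy for this step's class would be about +18 kcal/mol in place of +8.6 kcal/mol. At ωB97M-V/def2-TZVP the median reaction energy for the 1,3-dipolar cycloaddition of a nitrile ylide to an alkene would be about -70 kcal/mol in place of -61.9 kcal/mol. At ωB97M-V/def2-TZVP the median reaction energy for the 1,3-dipolar cycloaddition of a diazo compound to an alkene would be about -31 kcal/mol in place of -23.3 kcal/mol.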